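I start with what is drawn. The reactant `CCC/[CH:7]=[CH:9]/[CH:4]=[CH:2]\[CH:3]=[CH2:5]` is an open chain with three double bonds in a row. C5 is a bare methylene end. C7 is the other end of the triene, and it carries the propyl chain. Between them run C3, C2, C4 and C9, each with one hydrogen.

The product `CCC[C@H:7]1[CH2:5][CH:3]=[CH:2][CH:4]=[CH:9]1` is a six-membered ring. C5-C7 forms, and that is the only new bond. Nothing breaks. The double bonds move over by one place. C5-C3 drops to a single bond. C2-C4 drops to a single bond. C9-C7 drops to a single bond. C3-C2 rises to a double bond. C4-C9 rises to a double bond. C7 becomes a stereocentre that holds the propyl chain, a hydrogen and two ring carbons. I commit to that: one ring closure, all six carbons take part.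

Now I need an energy, and a convention comes with it. I fix it once: unless something else is named, an energy here is an electronic energy at B3LYP-D3(BJ)/def2-SVP in the gas phase, and a barrier is counted from the reactant at its lowest located minimum. The saddle point and the minima on both sides were optimised at B3LYP-D3(BJ)/def2-SVP. Every other level is a single point on those structures.

What is open? How high is the climb from the open triene to the saddle point? What number does each of the other levels put on the same climb? What does the ring closure give back?

Barriers come before anything else. I take all levels in one line: with the saddle point and the minima on both sides kept as optimised at B3LYP-D3(BJ)/def2-SVP, the barrier in electronic energy above the reactant at its lowest located minimum in the gas phase comes to 29.0 kcal/mol at B3LYP-D3(BJ)/def2-SVP, 31.4 kcal/mol at B3LYP/def2-SVP, 31.4 kcal/mol at M06-2X/def2-TZVP, 27.8 kcal/mol at PBE0-D3(BJ)/def2-SVP, 28.3 kcal/mol at PBE0-D3(BJ)/def2-TZVP and 31.0 kcal/mol at ωB97M-V/def2-TZVP.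

Next the reaction energies, beginning with the geometry's own level. For the closure the calculation finds a reaction energy of -13.8 kcal/mol in electronic energy between the separate, relaxed molecules of the two sides at B3LYP-D3(BJ)/def2-SVP in the gas phase. Leaving the dispersion term out, I get a reaction energy of -10.7 kcal/mol in electronic energy between the separate, relaxed molecules of the two sides at B3LYP/def2-SVP//B3LYP-D3(BJ)/def2-SVP in the gas phase. Then comes a reaction energy of -15.3 kcal/mol in electronic energy between the separate, relaxed molecules of the two sides at M06-2X/def2-TZVP//B3LYP-D3(BJ)/def2-SVP in the gas phase. The next two share a name and differ in basis set: a reaction energy of -19.2 kcal/mol in electronic energy between the separate, relaxed molecules of the two sides at PBE0-D3(BJ)/def2-SVP//B3LYP-D3(BJ)/def2-SVP in the gas phase and a reaction energy of -16.7 kcal/mol in electronic energy between the separate, relaxed molecules of the two sides at PBE0-D3(BJ)/def2-TZVP//B3LYP-D3(BJ)/def2-SVP in the gas phase. The remaining level yields a reaction energy of -17.4 kcal/mol in electronic energy between the separate, relaxed molecules of the two sides at ωB97M-V/def2-TZVP//B3LYP-D3(BJ)/def2-SVP in the gas phase.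

Now the shifts of the barrier, same order. On the dispersion term, at B3LYP-D3(BJ)/def2-SVP, in electronic energy, the D3(BJ) dispersion term lowers the barrier, counted from the reactant at its lowest located minimum, by 2.4 kcal/mol. Going from B3LYP-D3(BJ)/def2-SVP to M06-2X/def2-TZVP//B3LYP-D3(BJ)/def2-SVP, in electronic energy in the gas phase, raises the barrier, counted from the reactant at its lowest located minimum, by 2.4 kcal/mol. Going from B3LYP-D3(BJ)/def2-SVP to PBE0-D3(BJ)/def2-SVP//B3LYP-D3(BJ)/def2-SVP, in electronic energy in the gas phase, lowers the barrier, counted from the reactant at its lowest located minimum, by 1.3 kcal/mol. Going from B3LYP-D3(BJ)/def2-SVP to PBE0-D3(BJ)/def2-TZVP//B3LYP-D3(BJ)/def2-SVP, in electronic energy in the gas phase, moves the barrier, counted from the reactant at its lowest located minimum, by 0.7 kcal/mol, which counts as about the same. Going from B3LYP-D3(BJ)/def2-SVP to ωB97M-V/def2-TZVP//B3LYP-D3(BJ)/def2-SVP, in electronic energy in the gas phase, raises the barrier, counted from the reactant at its lowest located minimum, by 2.0 kcal/mol.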